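In `N[C:2](=O)[CH2:5][CH2:4]N>>N[CH:4]=[CH2:5].N[CH:2]=O` the amide carbon C2 bears its oxygen and an amino group and is joined to the methylene carbon C5. Next to C5 stands C4, which bears the second amino group and two hydrogens, one of them named H4. The steps classed with this one are steps that start from one molecule, taken from two public data sets and computed anew; they share one pattern of bonds with it: a carbon-hydrogen bond forms, a carbon-carbon bond breaks, a carbon-hydrogen bond breaks and a carbon-carbon single bond becomes a double bond. Membership goes by the changing bonds and by which of them share an atom, not by what else the molecule bears; the largest member has 10 non-hydrogen atoms.

What is the molecule on the left? It is a single open chain of three carbons, with a primary amide at one end and a primary amine at the other. No atom in it carries a formal charge.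

Which bonds change, and between which atoms? The hydrogen H4 changes partner: C4-H4 breaks and C2-H4 forms. C5-C2 breaks as well, and this parts the chain between the amide carbon and C5. C5-C4 rises to a double bond. In the transition state C2, C4, C5 and H4 form a ring of four atoms.

What stands on the right? Two molecules. One is formamide, in which C2 now bears the former H4 where it bore C5. The other is ethenamine, with the new double bond between C4 and C5: C4 now bears its amino group and one hydrogen, and C5 is a methylene end.

In this class one molecule passes through the saddle point; its barriers here are measured from the minimum at the reactant end of the path, at B3LYP-D3(BJ)/def2-SVP, gas phase, on that level's own geometries and harmonic frequencies. The energy that vibrations keep at absolute zero, the zero-point energy, differs between starting point and saddle point: that difference is added to the electronic barrier. This step's barrier is 77.0 kcal/mol in electronic energy and 73.7 kcal/mol with zero-point energy: a correction of -3.3 kcal/mol. Four in five of 270 counted steps of the class show a correction from -5.7 kcal/mol to -2.9 kcal/mol, median -3.7 kcal/mol; this step's correction lies inside that range. On a further step of the class take 3.7 kcal/mol off the electronic barrier and keep a margin of 2.0 kcal/mol: that held in at least four of five counted steps. Here: 77.0 kcal/mol less 3.7 kcal/mol leaves 73.3 kcal/mol, against 73.7 kcal/mol computed: 0.4 kcal/mol apart, inside the margin.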